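`FC(F)(F)[C:6]#[N+:9][O-:5].CCN(C)[C:1]#[N:7]`

The bonds to make are C6-N7 and O5-C1, the bonds that give up order are C6-N9 and N7-C1, and the whole change is drawn in `FC(F)(F)[C:6]#[N+:9][O-:5].CCN(C)[C:1]#[N:7]>>CCN(C)[c:1]1[o:5][n:9][c:6](C(F)(F)F)[n:7]1`. The step drawn here, read from left to right, is a 1,3-dipolar cycloaddition of a nitrile oxide to a nitrile.

Now the two molecules, one at a time. The nitrile oxide is `FC(F)(F)[C:6]#[N+:9][O-:5]`: a chain of three reacting atoms, C6, N9 and O5, with a triple bond between C6 and N9 and a single bond between N9 and O5. N9 carries a formal plus charge and O5 a formal minus charge. C6 bears the trifluoromethyl group, whose carbon and fluorines stay outside the list of bonds that change.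

The nitrile is `CCN(C)[C:1]#[N:7]`, with two reacting atoms, C1 and N7, joined by a triple bond. N7 is the terminal atom and bears nothing else. C1 bears an amine nitrogen, and that nitrogen carries one methyl group and one ethyl group.

The ends pair up like this: C6, the carbon of the nitrile oxide, bonds to N7, and O5, its oxygen, bonds to C1. At the saddle point the reacting atoms C6, N9, O5, C1 and N7 form a ring of five atoms.

The product is `CCN(C)[c:1]1[o:5][n:9][c:6](C(F)(F)F)[n:7]1`. C6-N7 and O5-C1 are its new bonds, and they close a five-membered ring. In a Kekulé drawing, C6-N9 drops to a double bond and N7-C1 drops to a double bond. N9-O5 is drawn as a single bond on both sides. The two formal charges are gone. C1 now bears O5, N7 and the amine nitrogen, and C6 bears N9, N7 and the trifluoromethyl group.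

Counted from the separated molecules: electronic energies, gas phase, geometries from B3LYP-D3(BJ)/def2-SVP throughout. 11.3 kcal/mol at B3LYP/def2-SVP, 6.7 kcal/mol at B3LYP-D3(BJ)/def2-SVP: this step's barrier moves by -4.6 kcal/mol between the two. The class's own record, 56 steps computed alike: a median move of -4.9 kcal/mol, eight of ten from -5.7 kcal/mol to -4.2 kcal/mol: this step lies inside that span. Add the class's median to a barrier at B3LYP/def2-SVP: in eight of ten or more of these steps the sum lay within 0.8 kcal/mol of the barrier at B3LYP-D3(BJ)/def2-SVP; on a next step of the class allow for as much. For this step the sum is 6.4 kcal/mol and the barrier at B3LYP-D3(BJ)/def2-SVP 6.7 kcal/mol: 0.3 kcal/mol apart, within the allowance; taken as it is, the barrier at B3LYP/def2-SVP misses that at B3LYP-D3(BJ)/def2-SVP by 4.6 kcal/mol; this step is itself among the 56 steps counted.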